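`C[Si](C)(C)/[CH:2]=[CH:3]/[CH:9]=[CH2:1].N#C[C:5]#[CH:7]>>C[Si](C)(C)[C@H:2]1[CH:3]=[CH:9][CH2:1][C:5](C#N)=[CH:7]1`

`C1CC1/[CH:2]=[CH:3]/[CH:9]=[CH2:1].N#C[C:5]#[CH:7]>>N#C[C:5]1=[CH:7][C@@H:2](C2CC2)[CH:3]=[CH:9][CH2:1]1`

Read from left to right, both reactions drawn here are of one class: each is a Diels-Alder reaction with an alkyne as the dienophile.

The same alkyne serves the trimethylsilyl member and the cyclopropyl member: C5 and C7 are joined by a triple bond, C5 carries the cyano group and C7 carries a hydrogen. The same four-carbon diene chain serves both as well, running C1, C9, C3, C2, with double bonds at C1-C9 and C3-C2 and an unsubstituted methylene end at C1. In both reactions two bonds form: C1-C5 joins the methylene end to the alkyne carbon with the cyano group, and C2-C7 joins the other end of the diene to the alkyne carbon with the hydrogen. No bond breaks outright. C1-C9 and C3-C2 each drop to a single bond, C9-C3 rises to a double bond, and C5-C7 goes from triple to double. The one change is the group on C2: in the trimethylsilyl member a trimethylsilyl group, joined through silicon, and in the cyclopropyl member a cyclopropyl group, a ring of three carbons. That group sits directly on a reacting atom, C2, one end of the new bond C2-C7. Each product is a six-membered ring of C2, C3, C9, C1, C5 and C7, with double bonds at C9-C3 and C5-C7, the cyano group on C5, and the varied group on C2, now a saturated ring carbon with one hydrogen.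

Both members' barriers are counted from the separated molecules; at 1.0 kcal/mol or less a gap counts as too close to call; one set of geometries, from B3LYP-D3(BJ)/def2-SVP, serves both levels; every barrier below is an electronic energy in the gas phase.

At B3LYP-D3(BJ)/def2-SVP, the trimethylsilyl member has a barrier of 13.6 kcal/mol and the cyclopropyl member one of 13.3 kcal/mol; at 0.3 kcal/mol apart the two are too close to call.

At ωB97M-V/def2-TZVP the barrier is 19.7 kcal/mol for the trimethylsilyl member and 18.4 kcal/mol for the cyclopropyl member; between the two lies a gap of 1.3 kcal/mol, the cyclopropyl member being the lower.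

The barriers move by +6.1 kcal/mol for the trimethylsilyl member and by +5.1 kcal/mol for the cyclopropyl member between B3LYP-D3(BJ)/def2-SVP and ωB97M-V/def2-TZVP: the gap (the cyclopropyl member's barrier less the trimethylsilyl member's) goes from -0.3 kcal/mol to -1.3 kcal/mol and so moves by 1.0 kcal/mol.

Among 215 counted pairs that 239 reactions of the class form, a single barrier moves by a median of 5.9 kcal/mol, the gap of a pair by a median of 0.5 kcal/mol, signs left aside; eight of ten gaps stay within 1.0 kcal/mol; where the gap is called at B3LYP-D3(BJ)/def2-SVP, in 138 pairs, the order holds at ωB97M-V/def2-TZVP in 113, turns in 1 and is too close to call in 24; this pair is one of those counted.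

If a further pair of this class is in question, take the gap at B3LYP-D3(BJ)/def2-SVP as the estimate of the gap at ωB97M-V/def2-TZVP, usually to within 1.0 kcal/mol; a single barrier is another matter: its median move, 5.9 kcal/mol, is at least twice the gap's, 0.5 kcal/mol; these numbers are on the change of level alone, not on how true either level is.

Here the gap moves by 1.0 kcal/mol, which is within the allowance of 1.0 kcal/mol; too close to call at B3LYP-D3(BJ)/def2-SVP, the pair's order is called at ωB97M-V/def2-TZVP: the cyclopropyl member has the lower barrier.

How often such an estimate holds was counted on some computed cases of the class; for further cases it may hold less often.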